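Notes to self on this one, structures only for now. In `FC(F)(F)[C:8]1=[CH:2][CH2:5]O[CH2:3]1` the ring has five members: C8, C2, C5, the oxygen and C3. The trifluoromethyl group stands on C8, one end of the ring's carbon-carbon double bond, and C2, the other end, bears one hydrogen. The reacting carbons are the two methylene carbons, C3 and C5, and both are bonded to the ring oxygen. C3 has C8 as its carbon neighbour, and C8 holds the trifluoromethyl group. C5 has C2 as its carbon neighbour, and C2 carries hydrogen alone. Each methylene carbon holds two hydrogens; the ones that leave are called H3 on C3 and H5 on C5. The reaction as drawn: `FC(F)(F)[C:8]1=[CH:2][CH2:5]O[CH2:3]1>>FC(F)(F)[c:8]1[cH:2][cH:5]o[cH:3]1.[H][H]`. As drawn, from left to right, this step is a loss of dihydrogen from a five-membered ring (a 1,4-elimination across the ring).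

Two bonds break, C3-H3 and H5-C5, and H5-H3 is the one bond that forms. H3 and H5 leave the ring as `[H][H]`. The second hydrogen on C3 and the second hydrogen on C5 stay where they are, and C2 keeps its hydrogen. Inside the ring, three carbon-carbon bonds change their order. C2-C8 drops to a single bond. C5-C2 rises to a double bond, and C8-C3 rises to a double bond as well. Both carbon-oxygen bonds of the ring stay single, and the trifluoromethyl group stays on C8. New in `FC(F)(F)[c:8]1[cH:2][cH:5]o[cH:3]1` is the furan ring, with C3 and C5 each bearing one hydrogen.

The geometries come from B3LYP-D3(BJ)/def2-SVP; the barriers, electronic energies in the gas phase, count from the reactant at its lowest located minimum. The barrier of this step: 51.8 kcal/mol at B3LYP-D3(BJ)/def2-SVP; 53.6 kcal/mol at B3LYP-D3(BJ)/def2-TZVP; the move, +1.8 kcal/mol. Its class, 149 steps computed alike, has a median of +0.9 kcal/mol for that change, with eight of ten from +0.3 kcal/mol to +1.7 kcal/mol: this step lies over the upper end of that span. What to allow for on a next step of this class computed alike: 0.8 kcal/mol around the barrier at B3LYP-D3(BJ)/def2-SVP with the class's median added, as in eight of ten or more of these steps. For this step the sum did not come within the allowance: 52.7 kcal/mol, 0.9 kcal/mol from its barrier at B3LYP-D3(BJ)/def2-TZVP.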